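Bonds to make in `FC(F)(F)c1cccc([C:2]#[N+:6][O-:4])c1.COC(=O)[C:9]#[C:8]C(F)(F)F>>COC(=O)[c:9]1[c:2](-c2cccc(C(F)(F)F)c2)[n:6][o:4][c:8]1C(F)(F)F`: C2-C9 and O4-C8.

The step drawn here, read from left to right, is a 1,3-dipolar cycloaddition of a nitrile oxide to an alkyne.

The nitrile oxide `FC(F)(F)c1cccc([C:2]#[N+:6][O-:4])c1` has the chain C2, N6, O4: C2 is joined to N6 by a triple bond and N6 to O4 by a single bond, with a formal plus charge on N6 and a formal minus charge on O4. C2 has one other substituent, a benzene ring, and that ring carries a trifluoromethyl group meta to C2. The alkyne `COC(=O)[C:9]#[C:8]C(F)(F)F` has its triple bond between C9 and C8. C9 bears a methyl ester group, attached through the ester's carbonyl carbon. C8 bears a trifluoromethyl group. The two ends of the triple bond carry different groups, and the pairing drawn puts the carbon of the nitrile oxide on the ester-bearing end, C9, and its oxygen on the trifluoromethyl-bearing end, C8. The product `COC(=O)[c:9]1[c:2](-c2cccc(C(F)(F)F)c2)[n:6][o:4][c:8]1C(F)(F)F` is an isoxazole, a five-membered ring running C2, N6, O4, C8, C9 and closed by the two new bonds. N6 and O4 carry no formal charge in it. C2-N6 is drawn triple in the nitrile oxide and double in a Kekulé drawing of the ring, and C9-C8 is drawn triple in the alkyne and double in that same drawing.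

As its zero a barrier has the separated molecules; a solvent model enters by single points alone, on the geometries optimised in the gas phase; every barrier here is an electronic energy at B3LYP-D3(BJ)/def2-SVP.

For this step the calculation gives a barrier of 3.3 kcal/mol in the gas phase and of 4.2 kcal/mol in a conductor-like polarizable continuum model of acetonitrile; that makes a shift of +0.9 kcal/mol.

Among the steps counted for the class, 285 in all, the shifts centre on a median of +2.0 kcal/mol, with eight of ten inside +1.1 kcal/mol to +2.9 kcal/mol; this step, itself counted, lies below that span.

Should a further step of the class come up, the barrier in the gas phase plus 2.0 kcal/mol serves as the estimate of the one in the conductor-like model of acetonitrile, the margin being 0.9 kcal/mol (so far does the span reach from its median); the margin is on the shift alone, not on how true the continuum model is.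

Worked through for this step, 3.3 kcal/mol plus 2.0 kcal/mol equals 5.3 kcal/mol; the calculation in the conductor-like model of acetonitrile gives 4.2 kcal/mol, so that 1.1 kcal/mol lies between the two, outside the margin; with nothing added the gap would be 0.9 kcal/mol: on this step the rule does worse than leaving the barrier as it is.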